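The forecaster's first thought on seeing `N#Cc1cccc([C:2](=[O:9])[SiH3:8])c1>>N#Cc1cccc([C:2][O:9][SiH3:8])c1` concerned the silicon on the carbonyl carbon: Si8 sits on C2, and O9 is bonded to that same carbon. The step drawn here, read from left to right, is a 1,2-shift of silicon from carbon to oxygen in an acylsilane. The drawing shows what has to change. Si8-C2 breaks, Si8-O9 forms, and C2-O9 drops to a single bond. C2 keeps the aryl ring, which bears the cyano group meta to it, and it ends up divalent, bonded only to that ring and to O9.

The forecaster pictured the silicon bridging C2 and O9 at the transition state. It reasoned that the strong new silicon-oxygen bond would outweigh the weaker silicon-carbon bond that is lost. It also reasoned that the loss of the carbonyl double bond and the creation of a divalent carbon would offset that gain, so that the product should lie uphill. The forecaster concluded that the transition state should be late because the product would lie uphill. Si8-C2 should be well stretched at that point, and Si8-O9 should stand close to its final length. The forecaster thought the aryl ring would lower the barrier by delocalising the developing empty orbital at C2. It reasoned that the meta cyano group would raise the barrier slightly through inductive withdrawal. The forecaster judged that the energy of the product would bound the barrier from below.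

The energies come next. The level is PBE0-D3(BJ)/def2-SVP//B3LYP-D3(BJ)/def2-SVP in the gas phase and the energies are given in electronic energy, unless something else is named; a barrier is counted from the reactant at its lowest located minimum. Between the two ends of the step lies a reaction energy in electronic energy between the separate, relaxed molecules of the two sides at PBE0-D3(BJ)/def2-SVP//B3LYP-D3(BJ)/def2-SVP in the gas phase that comes to 34.9 kcal/mol. For the climb to the saddle point, the calculation gives a barrier of 35.6 kcal/mol in electronic energy above the reactant at its lowest located minimum at PBE0-D3(BJ)/def2-SVP//B3LYP-D3(BJ)/def2-SVP in the gas phase. The blind forecast of 31.0 kcal/mol for the barrier in electronic energy above the reactant at its lowest located minimum at PBE0-D3(BJ)/def2-SVP//B3LYP-D3(BJ)/def2-SVP in the gas phase came out 4.6 kcal/mol too low.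

The geometry of the new bond comes after that. The path offers an Si8-O9 distance of 1.73 Å at the product end of the path, and the optimised saddle point has an Si8-O9 distance of 1.83 Å at the transition state. The forecast of 1.95 Å for Si8-O9 came out 0.12 Å too long, which counts as a hit. For the bond to carbon, the computed structures offer an Si8-C2 distance of 1.95 Å at the reactant end of the path and an Si8-C2 distance of 2.05 Å at the transition state. The forecast of 2.25 Å for Si8-C2 came out 0.20 Å too long.

The electron distribution adds detail to this geometry. The bond orders are of Wiberg's kind, in the IAO basis and the charges are IAO charges, at B3LYP-D3(BJ)/def2-SVP. For silicon, the calculation sets a charge of 0.54 e on Si8 at the reactant end of the path beside a charge of 0.81 e on Si8 at the transition state. The carbon has a charge of 0.13 e on C2 at the reactant end of the path and a charge of 0.03 e on C2 at the transition state, and the oxygen has a charge of -0.37 e on O9 at the reactant end of the path and a charge of -0.47 e on O9 at the transition state. The saddle point carries Si8-O9 with a bond order of 0.44 and Si8-C2 with a bond order of 0.49, beside C2-O9 with a bond order of 1.54. As for the course of the reaction, the path runs in two stages through a single transition state, with no minimum between them. Si8-O9 has covered 62% of the way to its product bond order at the transition state, and Si8-C2 has covered 49% of the way to its product bond order. On average the two forming and breaking bonds stand at 56% of their change in bond order. The blind forecast that the transition state would be late does not hold: the saddle point is central. On the same geometries the more reliable ωB97M-V/def2-TZVP gives this step a barrier of 29.1 kcal/mol and a reaction energy of +26.1 kcal/mol.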